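A: Begin with what the forecaster could see. It had the two drawn structures, the list of bonds that change, the level and the medium. It had no number from the calculation. The open chain is `C[C:1](N[C@H:9](O)[CH:3]=O)=[O:8]`, and it ends as `C[C@:1]1([O:8][CH:3]=O)N[C@@H:9]1O`.

B: Read the bonds off for me.

A: C9 carries a hydroxyl group and the formyl carbon C3, and it is joined through the nitrogen to the amide carbon C1. C9-C3 breaks. C3-O8 forms, so the formyl group ends up on the former amide oxygen. C9-C1 forms, which closes a ring of three atoms made of C1, the nitrogen and C9. In the drawing C1-O8 drops to a single bond.

B: And the reacting atoms at the saddle point?

A: C1, O8, C3 and C9 form a ring of four atoms there.

B: How did the forecaster get from that to a barrier?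

A: The forecaster reasoned that a carbon-carbon bond had to be given up while a carbonyl carbon became tetrahedral inside a small ring. It thought that the methyl and hydroxyl groups would give the migrating group hardly any support. It expected the arrangement to be awkward and highly ordered, since C1 would have to accept C9 while its oxygen attacked C3. The forecaster concluded that the barrier should be beyond what a thermal process would tolerate.

B: And the geometry?

A: The forecaster pictured the migrating group as shared between two centres. It expected C9-C3 to be clearly stretched beyond its normal length, and it expected C9-C1 to have drawn in to a partial-bond length of the same kind. The forecaster judged that breaking and making would be roughly balanced, so it guessed a central transition state.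

B: Then the calculation. What does the optimised saddle point look like?

A: It is a proper saddle point with a single imaginary frequency of 596i cm-1. Take the breaking bond, which starts with C9-C3 at 1.53 Å at the reactant end of the path. The saddle point has C9-C3 at 2.08 Å at the transition state. The forecast of 2.10 Å for C9-C3 is 0.02 Å longer than the calculated value and counts as a hit.

B: The ring-closing bond?

A: The same structure shows C9-C1 at 1.89 Å. On that distance, the forecast of 2.05 Å for C9-C1 is 0.16 Å longer than the calculated value. The minimum beyond it has C9-C1 at 1.49 Å at the product end of the path.

B: Nothing was guessed for the bond to oxygen, but where does it stand?

A: The calculation finds C3-O8 at 1.50 Å at the transition state.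

B: Which stretches carry the imaginary mode?

A: C9-C3 makes up 44% of the stretching of the three forming and breaking bonds in the imaginary mode, and C9-C1 makes up 42% of the stretching of the three forming and breaking bonds in the imaginary mode. For the third bond, C3-O8 makes up 14% of the stretching of the three forming and breaking bonds in the imaginary mode.

B: How high is the climb? State the convention beforehand.

A: Here barriers are counted from the minimum at the reactant end of the path; unless something else is named they are given in electronic energy, in the gas phase, at M06-2X/def2-TZVP//B3LYP-D3(BJ)/def2-SVP. Two other functionals come ahead of the reference one. One of them yields an 87.4 kcal/mol barrier in electronic energy above the minimum at the reactant end of the path at B3LYP-D3(BJ)/def2-SVP in the gas phase. Another yields an 86.0 kcal/mol barrier in electronic energy above the minimum at the reactant end of the path at ωB97M-V/def2-TZVP//B3LYP-D3(BJ)/def2-SVP in the gas phase. The reference level yields an 83.4 kcal/mol barrier in electronic energy above the minimum at the reactant end of the path at M06-2X/def2-TZVP//B3LYP-D3(BJ)/def2-SVP in the gas phase. The blind forecast of 75.0 kcal/mol for the barrier in electronic energy above the minimum at the reactant end of the path at M06-2X/def2-TZVP//B3LYP-D3(BJ)/def2-SVP in the gas phase lies 8.4 kcal/mol under the calculated value.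

B: And the other end of the path?

A: The step has a reaction energy in electronic energy between the minima at the two ends of the path at M06-2X/def2-TZVP//B3LYP-D3(BJ)/def2-SVP in the gas phase that comes to 23.0 kcal/mol.

B: Now, how far have the bonds come at the top? Define your terms.

A: In what comes next, by bond order is meant the Wiberg bond order in the IAO basis, by charge the IAO charge, at B3LYP-D3(BJ)/def2-SVP. For the formyl transfer, C3-O8 has made 65% of its change in bond order at the transition state, and C9-C3 has made 64% of its change in bond order. For the ring closure, C9-C1 has made 42% of its change in bond order. At the transition state, C3-O8 is further along than C9-C1.

B: The fourth bond of the ring?

A: The amide carbonyl shows a bond order of 1.05 for C1-O8 at the transition state.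

B: Is there an overall measure?

A: The three forming and breaking bonds have made 57% of their change in bond order on average, and the calculation assigns a synchronicity of 0.87 at the transition state. Along the path the bonds change in one stage.

B: Where on the path does that place the saddle point?

A: As to its position, the blind forecast that the transition state would be central holds: this is a central transition state.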